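At the transition state, which of the two new carbon-nitrogen bonds is the shorter? I write the step down before anything else: `[CH:3]#[C:4]CNC1=CC(c2c(C1=O)c(ccc2)OCc1ccccc1)=O.c1(F)ccc(cc1)C[N:6]=[N+:9]=[N-:7]>>c12c(cccc2OCc2ccccc2)C(=O)C=C(NC[c:4]2[cH:3][n:6]([n:9][n:7]2)Cc2ccc(cc2)F)C1=O`. In kind, the step is a cycloaddition of an azide to a terminal alkyne that gives the 1,4-triazole.

I read the alkyne. C3 is the terminal carbon and carries its hydrogen. C4 carries a methylene group, and that methylene is bonded to an amine nitrogen. This nitrogen stands on a ring with two carbonyl groups. A benzyloxy group sits on the fused benzene ring. I read the azide next. N6 carries the fluorobenzyl group, N9 is the central nitrogen with the formal positive charge, and N7 is the terminal nitrogen with the formal negative charge.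

Now the bonds. Two bonds form: C3-N6 and C4-N7. The product holds a new five-membered ring. C3 keeps its hydrogen in the product, and the fluorobenzyl group stays on N6.

That gives me my questions. How long are the two new bonds at the transition state? How much bonding do they carry there? What has happened to the alkyne and to the azide chain? How large is the barrier? Both geometries and energies rest on a neural network potential named OrbMol v2. The potential imitates ωB97M-V with def2-TZVPD. A small network taught on like steps at the potential's target DFT level corrected both geometries and energies.

I take the lengths. C3-N6 in the transition state, 2.10 Å, is shorter than C4-N7, 2.18 Å. I set the product beside this picture, with a C3-N6 length of 1.35 Å at the path's end and C4-N7 at 1.36 Å at the product end.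

I turn to bond orders, and charges and Wiberg bond orders come from GFN2-xTB. The two new bonds show a C3-N6 bond order of 0.27 in the transition structure and a C4-N7 bond order of 0.26. The alkyne has a C3-C4 bond order of 2.59. The azide chain has an N6-N9 bond order of 1.45 and an N9-N7 bond order of 2.11.

Now the energy. I note that barriers are counted from the separated molecules, in gas-phase electronic energy. The step has a 13.9 kcal/mol barrier. The barrier belongs to a single starting conformer.

What separates the two sides of the step in energy? The calculation finds a -81.7 kcal/mol reaction energy, between the separate, relaxed molecules of the two sides.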